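`Cl[B:1](Cl)[CH2:9]/[CH:6]=[CH:8]/c1ccccn1`

The boron atom B1 in `Cl[B:1](Cl)[CH2:9]/[CH:6]=[CH:8]/c1ccccn1` carries two chlorine atoms and is bonded to the methylene carbon C9. Next to C9 stands the alkene carbon C6, which bears one hydrogen and is double-bonded to C8. At the far end of the three-carbon chain, C8 bears one hydrogen and a pyridine ring, attached through the ring carbon adjacent to the ring nitrogen. The ring nitrogen stands two bonds from C8, and no bond joins it to boron as drawn. Across the double bond, the pyridine ring stands trans to C9. In the reaction the boron atom moves from one end of the three-carbon chain to the other: the new bond B1-C8 forms, and B1-C9 breaks. In the same step, C6-C8 drops to a single bond and C9-C6 rises to a double bond. In the product `Cl[B:1](Cl)[C@@H:8](c1ccccn1)[CH:6]=[CH2:9]`, C8 is a stereocentre bearing boron, the pyridine ring, one hydrogen and C6, and C9 is now a terminal methylene carbon. Of this reaction's class 32 reactions are computed by us and summarised on a card (the numbers of one class's reactions, counted together); each is, as drawn, a 1,3-borotropic shift of an allylboron compound; without exception they start from an allyldichloroborane with an (E) group on the far end carbon of the allyl part. Energies are electronic energies at ωB97M-V/def2-TZVP//B3LYP-D3(BJ)/def2-SVP in the gas phase; a barrier counts from the minimum at the reactant end of the path. On the card the middle eight tenths of the barriers run from 21.0 kcal/mol to 25.6 kcal/mol, around a median of 22.5 kcal/mol. As an estimate for a member left out, the median of the others has a mean absolute error of 1.3 kcal/mol; for 84% of the members it lies within two kcal/mol. Left out in its turn, this reaction is given 22.5 kcal/mol. The calculation on this reaction itself puts the barrier at 21.0 kcal/mol. This reaction's barrier falls at the lower edge of the span of eight of ten of the card's barriers, within 0.1 kcal/mol of that end. At 1.5 kcal/mol too high, the estimate's miss is about as large as the card's mean error of 1.3 kcal/mol. At the saddle point, in eight of ten of the card's reactions B1-C8 measures between 1.73 Å and 1.77 Å; the card's estimate is 1.75 Å, the calculated length 1.77 Å; in eight of ten of the card's reactions B1-C9 measures between 1.85 Å and 1.92 Å; the card's estimate is 1.89 Å, the calculated length 1.88 Å.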